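Reacting atoms first, straight off the drawing: `C[C:4](C)=[S+:2][O-:6].c1coc([C:5]2=[CH:1]CCC2)n1>>C[C:4]1(C)[S:2][O:6][C@H:1]2CCC[C@@:5]12c1ncco1`. C4 carries two methyl groups and a double bond to S2; S2 carries the formal plus charge and O6 the formal minus. C5 and C1 are the two alkene carbons of a five-membered carbocycle. C5 carries the oxazole ring, joined through the ring carbon that sits between oxygen and nitrogen, and C1 carries one hydrogen. As drawn, from left to right, this step is a 1,3-dipolar cycloaddition of a sulfine (a thiocarbonyl oxide) to an alkene. Two bonds form, C4-C5 and O6-C1, and the new five-membered ring holds C4, S2, O6, C1 and C5. C4-S2 drops to a single bond, and so does C5-C1.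

Note for later: one saddle point, several honest numbers. What number goes with this saddle point? How far does it move from one kind of energy to the next? And from which zero is it counted?

What follows is electronic energy at ωB97M-V/def2-TZVP on geometries from B3LYP-D3(BJ)/def2-SVP in the gas phase wherever nothing else is named, with each barrier counted from the separated molecules. For this saddle point the calculation gives a 21.6 kcal/mol barrier in electronic energy above the separated molecules at ωB97M-V/def2-TZVP//B3LYP-D3(BJ)/def2-SVP in the gas phase.

Now go through the kinds of energy in turn. Zero-point energy is the vibrational energy that a molecule keeps even in its lowest quantum state. With that term included, the entry is a 22.9 kcal/mol barrier in electronic energy with zero-point energy above the separated molecules at ωB97M-V/def2-TZVP//B3LYP-D3(BJ)/def2-SVP in the gas phase. Enthalpy comes next, with a 22.2 kcal/mol barrier in enthalpy above the separated molecules at ωB97M-V/def2-TZVP//B3LYP-D3(BJ)/def2-SVP in the gas phase. What happens on the step to free energy? The harmonic treatment places the saddle point at a 37.4 kcal/mol barrier in free energy (harmonic, 1 atm) above the separated molecules at ωB97M-V/def2-TZVP//B3LYP-D3(BJ)/def2-SVP in the gas phase. With the low modes handled after Grimme, the entry is a 37.7 kcal/mol barrier in free energy (low modes after Grimme, 1 atm) above the separated molecules at ωB97M-V/def2-TZVP//B3LYP-D3(BJ)/def2-SVP in the gas phase.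

The standard state is the remaining switch. Changing it in the harmonic treatment gives a 35.5 kcal/mol barrier in free energy (harmonic, 1 M) above the separated molecules at ωB97M-V/def2-TZVP//B3LYP-D3(BJ)/def2-SVP in the gas phase. Changing it in the Grimme treatment gives a 35.8 kcal/mol barrier in free energy (low modes after Grimme, 1 M) above the separated molecules at ωB97M-V/def2-TZVP//B3LYP-D3(BJ)/def2-SVP in the gas phase.

All of these start from the separated molecules. The two partners also form a complex, and the count can start there instead. From that minimum, the electronic entry is a 29.0 kcal/mol barrier in electronic energy above the complex of the two partners at ωB97M-V/def2-TZVP//B3LYP-D3(BJ)/def2-SVP in the gas phase. Which free energy belongs beside it? One entry is a 31.9 kcal/mol barrier in free energy (low modes after Grimme, 1 M) above the complex of the two partners at ωB97M-V/def2-TZVP//B3LYP-D3(BJ)/def2-SVP in the gas phase.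

How far apart do the two zeros lie? Counted from the complex of the two partners the barrier in electronic energy at B3LYP-D3(BJ)/def2-SVP in the gas phase is 10.8 kcal/mol higher than counted from the separated molecules. Keep basis-set superposition in mind: with a double-zeta basis, partners that sit close use each other's basis functions, so the complex and the saddle point both come out a few kcal/mol too low relative to the separated molecules.

Where does the step lead, once the new ring has closed? The step has a -21.4 kcal/mol reaction energy in electronic energy between the minima at the two ends of the path at B3LYP-D3(BJ)/def2-SVP in the gas phase. It also has a -19.8 kcal/mol reaction energy in electronic energy between the minima at the two ends of the path at ωB97M-V/def2-TZVP//B3LYP-D3(BJ)/def2-SVP in the gas phase.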